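`c1ccc(O[C:9](=[CH2:5])[CH2:7][S:1][C:6]#[N:8])cc1>>c1ccc(O[C:9]([CH2:5][N:8]=[C:6]=[S:1])=[CH2:7])cc1`

`O=C[C:9](=[CH2:5])[CH2:7][S:1][C:6]#[N:8]>>O=C[C:9]([CH2:5][N:8]=[C:6]=[S:1])=[CH2:7]`

The two reactions shown share their class: either one, taken from left to right as drawn, is a [3,3]-sigmatropic rearrangement of an allylic cyanate or thiocyanate to an isocyanate or isothiocyanate.

One group is swapped between the two drawings: the phenoxy member carries a phenoxy group on C9, attached through its oxygen, and the formyl member carries a formyl group there, attached through its carbon. On the left-hand side of each reaction stands an allylic thiocyanate. C9 is double-bonded to the methylene carbon C5 and single-bonded to the methylene carbon C7, C7 holds S1, and S1 holds the cyano carbon C6, which is triple-bonded to N8. On the right-hand side stands an allylic isothiocyanate, with C5 holding N8 and C6 double-bonded to both N8 and S1. The new bond is N8-C5, and S1-C7 is gone. C6-S1 rises to a double bond, N8-C6 goes from a triple to a double bond, C7-C9 rises to a double bond, and C9-C5 drops to a single bond. The swapped group stays on C9 on both sides. That puts it on an atom whose own bonds change, and next to C5 and C7, where N8-C5 forms and S1-C7 breaks.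

A reaction energy is, for both members, the difference between the reactant and the product, each at its lowest located minimum, left-hand side subtracted from right-hand side; the four reaction energies are computed at B3LYP-D3(BJ)/def2-SVP for the gas phase; the four numbers rest on the structures optimised at B3LYP-D3(BJ)/def2-SVP, on which the harmonic frequencies are computed at the same level; reaction energies are ranked with their signs, the more negative being the lower, and not ranked at 1.0 kcal/mol or less apart; zero-point correction means adding, for each molecule, the energy that its harmonic vibrations keep at absolute zero.

The phenoxy member has a reaction energy of -12.0 kcal/mol in electronic energy, the formyl member one of -10.1 kcal/mol: a difference of 1.9 kcal/mol, and the phenoxy member lies lower.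

In the zero-point-corrected energy, -11.0 kcal/mol is computed as the reaction energy of the phenoxy member, -9.2 kcal/mol as that of the formyl member; the phenoxy member's reaction energy is the lower of the two, by 1.8 kcal/mol.

On paper, the formyl member's reaction forwards and the phenoxy member's backwards add up to an exchange, whose energy is the formyl member's reaction energy less the phenoxy member's.

The phenoxy member's reaction energy shifts by +1.0 kcal/mol between electronic energy and the zero-point-corrected energy; the formyl member's shifts by +0.9 kcal/mol; that takes the difference from +1.9 kcal/mol to +1.8 kcal/mol: a change of 0.1 kcal/mol.

From 147 reactions of this class 205 pairs were formed and counted: by size, reaction energies shift by 0.4 kcal/mol in the median and differences change by 0.2 kcal/mol; eight in ten differences change by no more than 0.4 kcal/mol; of 151 pairs with a lower member in electronic energy, that member is still the lower in the zero-point-corrected energy in 148, the other one in none, and the call is too close in 3; this pair was itself counted.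

For one more pair from the class, carry the difference in electronic energy over unchanged; eight times out of ten the difference in the zero-point-corrected energy lies within 0.4 kcal/mol of that; of the 151 ranked pairs the ranking survives in 148; one reaction energy alone shifts by 0.4 kcal/mol in the median, at least double the 0.2 kcal/mol of a difference; agreement between the two settings is counted; the accuracy of the harmonic treatment is a separate matter.

This pair: a change of 0.1 kcal/mol in the difference, within the 0.4 kcal/mol that covers eight pairs in ten; in electronic energy as in the zero-point-corrected energy, the lower reaction energy belongs to the phenoxy member.

How often such an estimate holds was counted on some computed cases of the class; for further cases it may hold less often.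

With the geometries unchanged, a better level, ωB97M-V/def2-TZVP, gives electronic reaction energies of -4.1 kcal/mol for the phenoxy member and -1.9 kcal/mol for the formyl member.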